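`CC(=O)N[C:1](/[CH:6]=[CH:5]\[CH:9]=[CH2:2])=[CH2:4]`

Start with the substituents, reading straight off the drawing. Hydrogens aside, the six reacting carbons carry one group between them: an acetamido group, bound through its nitrogen to C1. The amide nitrogen also has one hydrogen, and its carbonyl carbon bears the methyl group; neither of those atoms takes part in any bond change. As drawn, the reaction is `CC(=O)N[C:1](/[CH:6]=[CH:5]\[CH:9]=[CH2:2])=[CH2:4]>>CC(=O)N[C:1]1=[CH:6][CH:5]=[CH:9][CH2:2][CH2:4]1`.

As drawn, from left to right, this step is a 6 pi electrocyclic ring closure.

Now the chain in the reactant, walked from one end to the other. C4 is a bare methylene end, double-bonded to C1. C1 is the substituted carbon and is joined by a single bond to C6. C6 is double-bonded to C5, and that internal double bond is drawn cis, with C1 and C9 on the same side of it. C5 is joined by a single bond to C9, and C9 is double-bonded to C2, the second bare methylene end. So the reactant is an open conjugated triene with three double bonds in a row, and the acetamido group sits on an inner carbon of the chain, directly next to the C4 end. C6, C5 and C9 each bear one hydrogen. The C2 end has no substituent on its neighbour C9.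

What has to change follows from the two drawings. C2 and C4 join: C2-C4 forms, and it is the one new bond of the step. Nothing breaks outright, and no hydrogen moves. The rest is a shift of bond orders around the chain. C1-C4, C5-C6 and C2-C9 each drop to a single bond, while C1-C6 and C5-C9 each rise to a double bond.

The product is a six-membered carbon ring with two adjacent ring double bonds, C1-C6 and C5-C9. C2 and C4 are now neighbouring methylene groups in that ring. The acetamido group stays on C1, which is now a ring alkene carbon beside the methylene C4.

A bond's progress is the share made of its change in Wiberg bond order from end to end of the path; the energies, electronic, in the gas phase, at B3LYP-D3(BJ)/def2-SVP, count from the minimum at the reactant end of the path. The step has a barrier of 18.7 kcal/mol and a reaction energy of -27.0 kcal/mol. The saddle point in numbers: C2-C4 2.29 Å (bond order 0.41). There the forming bond has come 39% of its way; in its class, 174 steps computed alike, the median is 40% and eight of ten lie between 37% and 41%: this step lies inside that span. Up to a reaction energy of -22.7 kcal/mol, their median, these steps make up the more downhill half, with saddle points at a median of 41%; the other half at 39%: 2 points apart, the more downhill half the further along, but step by step the tie is weak (a correlation of -0.45 between reaction energy and progress; short of -0.50): in this class the two halves do not part clearly; this step is of the more downhill half. Beside two other classes computed alike, from the most downhill on, each with its median reaction energy and the median of how far the bonds have come at its saddle points: a 1,3-dipolar cycloaddition of a nitrile oxide to an alkene, 1,461 steps: -34.6 kcal/mol, 26%; this step's class, 174 steps: -22.7 kcal/mol, 40%; a Nazarov cyclisation, 34 steps: -2.8 kcal/mol, 45%. A next step of this step's class has 3 points to allow for around the class's median: eight of ten or more of its steps keep within that. At the more reliable ωB97M-V/def2-TZVP the median reaction energy for the 1,3-dipolar cycloaddition of a nitrile oxide to an alkene would be about -45 kcal/mol in place of -34.6 kcal/mol.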